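Look at what is drawn before you think about energies. `CC[CH:4]=[N+:6]=[N-:7].CC(C)[C:9]#[C:3]C>>CC[C@H:4]1[N:6]=[N:7][C:9](C(C)C)=[C:3]1C` is the ethyl member: the diazo carbon C4 carries an ethyl group, and the alkyne carbons C3 and C9 carry a methyl and an isopropyl group. In the other member, `COC(=O)[CH:4]=[N+:6]=[N-:7]` is the diazo compound, with a methoxycarbonyl group on C4. The alkyne `C[C:3]#[C:9]C(C)C` stays the same. Where does the change sit? On C4 itself, an atom that gains a bond: C4-C3 forms, N7-C9 forms, and the drawn product has a ring of five atoms.

What would you expect from these structures? The forecaster reasoned that a dialkyl alkyne would mainly take electron density from the diazo compound. It expected the ethyl group on C4 to push density into the diazo unit and leave it reactive. It expected the methoxycarbonyl group to pull density away and stabilise the starting compound. It also expected part of that conjugation to be lost as C4 pyramidalised. The forecaster concluded that the ethyl member would have the lower barrier, and it guessed a size for the gap.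

The setting, unless another is named: electronic energy, ωB97M-V/def2-TZVP//B3LYP-D3(BJ)/def2-SVP, the gas phase, with a barrier measured from the separated molecules. The blind forecast that the ethyl member would have the lower barrier holds: the barrier in electronic energy above the separated molecules at ωB97M-V/def2-TZVP//B3LYP-D3(BJ)/def2-SVP in the gas phase for the ethyl member, 16.9 kcal/mol, is lower than that for the methoxycarbonyl member, 20.9 kcal/mol. Stated from one member to the other, the barrier in electronic energy above the separated molecules at ωB97M-V/def2-TZVP//B3LYP-D3(BJ)/def2-SVP in the gas phase of the ethyl member lies 4.0 kcal/mol below that of the methoxycarbonyl member. The size of that gap: the blind forecast of 3.5 kcal/mol for the gap by which the ethyl member would lie below the other, both barriers taken in electronic energy above the separated molecules at ωB97M-V/def2-TZVP//B3LYP-D3(BJ)/def2-SVP in the gas phase, came out 0.5 kcal/mol too small, which counts as a hit.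

Now take each transition state, one bond at a time. Bond orders are Wiberg bond orders in the IAO basis, at B3LYP-D3(BJ)/def2-SVP. Begin at the carbon with the changed group: how far has C4-C3 come, and how far have the two forming bonds come on average? The two members are about the same in the mean share of their change in bond order that the two forming bonds have made and the share of its change in bond order that C4-C3 has made, all at the transition state. Turn next to N7-C9, the bond at the terminal nitrogen. The share of its change in bond order that N7-C9 has made at the transition state of the methoxycarbonyl member, 28%, is larger than that at the transition state of the ethyl member, 22%. How evenly do the two new bonds grow? Within the methoxycarbonyl member, C4-C3 and N7-C9 are about equally far along at the transition state of the methoxycarbonyl member. In the calculation, the synchronicity at the transition state of the methoxycarbonyl member, 0.98, is larger than that at the transition state of the ethyl member, 0.88.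

Where on the path does each saddle point sit? The transition state is early in both members. And where does the step end? The reaction energy in electronic energy between the separate, relaxed molecules of the two sides at ωB97M-V/def2-TZVP//B3LYP-D3(BJ)/def2-SVP in the gas phase for the methoxycarbonyl member, -48.7 kcal/mol, is higher than that for the ethyl member, -59.2 kcal/mol. You can now set one further pair of barriers beside the first: the barrier in electronic energy above the separated molecules at B3LYP-D3(BJ)/def2-SVP in the gas phase for the methoxycarbonyl member, 16.5 kcal/mol, is higher than that for the ethyl member, 13.6 kcal/mol.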